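Let us begin with what the forecaster has on the board: the structures, the bonds that change, the level and the medium. It has no number of the calculation, and we keep those covered for now. We write the reaction as drawn: `C(c1c2nc[nH][c:9](c-2nc1)[O-:4])c1cccc(OCc2ccccc2)c1.[Br:2][CH2:7]C=C>>c1(Cc2cc(OCc3ccccc3)ccc2)c2-c([c:9]([nH]cn2)[O:4][CH2:7]C=C)nc1.[Br-:2]`. The change drawn is a displacement of halide from an alkyl halide by an aryloxide.

Reading the drawing, O4 carries the formal negative charge and sits on C9, a carbon of a fused pair of rings. A methylene group links that ring pair to a phenyl ring, which bears a benzyl ether. C7 is the methylene carbon of the allyl bromide and bears Br2, next to the vinyl group. Between the two sides O4-C7 forms and C7-Br2 breaks, and bromide leaves as the anion.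

The forecaster reasoned that the charge of the substrate would be spread over O4 and the rings. It concluded that this anion should be less reactive than a simple oxide. The forecaster argued that the vinyl group and a good leaving group would ease the substitution. It judged that the electronic energy of the saddle point should lie close to the separated molecules, perhaps slightly above them. The forecaster reasoned that bringing two species together would supply the main part of the free energy barrier. It expected a strongly exergonic reaction, so it reasoned that the transition state should be early to central. It expected the carbon-bromine bond to stretch moderately, and it expected the forming carbon-oxygen bond to be long.

Now we uncover the calculation. Both energies and geometries stem from OrbMol v2, a neural network potential. The measure is gas-phase free energy (low modes after Grimme, 298 K, 1 atm), from the separated molecules, save where noted. For this step we write down a barrier of 23.1 kcal/mol. The blind guess of 11.0 kcal/mol for the barrier turned out 12.1 kcal/mol too low. The barrier belongs to a single initial conformer.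

Next we look at the bonds. The charges and the Wiberg bond orders were computed with GFN2-xTB. The substrate has given up charge at the transition state, and the allyl bromide has taken up charge at the saddle point. Beside the new bond we write O4-C7 measuring 1.46 Å at the product end and O4-C7 measuring 1.89 Å at the saddle. The forecast of 2.03 Å for O4-C7 was 0.14 Å too long. The same picture carries a bond order of 0.42 for O4-C7, and next to it we note a bond order of 1.37 for O4-C9.

We turn to the bond that goes. The calculation assigns it a bond order of 0.34 for C7-Br2. On the board we set down C7-Br2 measuring 1.98 Å in the path's first minimum and C7-Br2 measuring 2.66 Å at the saddle. The guess of 2.34 Å for C7-Br2 proved 0.32 Å too short. The potential was built to copy ωB97M-V in def2-TZVPD.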